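The structures come first: `O=C(CC(F)(F)F)NC(/[C:4]([O:7][CH2:3][CH:1]=[CH2:6])=[CH:9]\CC(O)=O)=C>>[CH2:3]=[CH:1][CH2:6][C@@H:9]([C:4](C(NC(=O)CC(F)(F)F)=C)=[O:7])CC(O)=O`. The step is a Claisen shift of an allyl enol ether.

The forecaster reasoned that the ketone carbonyl gained at C4 and O7 should make the step clearly exothermic, and that the transition state should come early to moderately early. It reasoned that bond breaking should run ahead of bond making, giving a somewhat dissociative structure.

What should the substituents do? The forecaster expected the amido-substituted vinyl group on C4 to stabilise the polarized fragment that develops, and that this conjugation should grow as the carbonyl forms. The forecaster inferred a barrier a little below that of the unsubstituted system and a slightly longer breaking bond. The forecaster argued that the trifluoromethyl-bearing acyl group makes the amide nitrogen less donating, so the benefit should be limited. A twist of the vinyl unit could limit it further. The forecaster judged that the effects of the substituent on C9 should nearly cancel. The forecaster concluded with one figure for the barrier and one length each for C3-O7 and C6-C9.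

How high is the barrier? Both geometries and energies were computed with OrbMol v2, a neural network potential. Barriers start from the reactant-side minimum, as gas-phase electronic energy. The reactant faces a 30.5 kcal/mol barrier. The blind forecast of 27.0 kcal/mol for the barrier was 3.5 kcal/mol too low. The barrier belongs to one starting conformer.

How do reactant and product compare in energy? The computation yields a -17.0 kcal/mol reaction energy from one end of the path to the other.

What does the bonding look like at the transition state? GFN2-xTB yielded the Wiberg bond orders. As drawn, C4-C9 becomes single and O7-C4 becomes a double bond, while C1-C3 becomes double and C6-C1 becomes a single bond. The two bonds that break and form show a bond order of 0.47 for C3-O7 in the transition structure and a bond order of 0.36 for C6-C9. Around the oxygen end of the ring of reacting atoms stand a bond order of 1.40 for C4-C9 and a bond order of 1.36 for O7-C4. The allyl part carries a bond order of 1.37 for C1-C3 and a bond order of 1.53 for C6-C1.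

How long is the breaking bond? The computation yields C3-O7 measuring 1.42 Å at the path's reactant end, against a C3-O7 distance of 1.87 Å at the transition state. The guess of 2.00 Å for C3-O7 proved 0.13 Å too long.

And the forming bond? The optimised structures give a C6-C9 length of 1.54 Å at the product end, against a C6-C9 distance of 2.17 Å in the transition state. The guess of 2.30 Å for C6-C9 came out 0.13 Å too long. The potential stands in for ωB97M-V with def2-TZVPD. To match DFT on steps of this kind, the energy of the saddle point was lowered by three tenths of a kcal/mol.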